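`C[Si](C)(C)[c:5]1c(=O)o[cH:4][cH:7][cH:6]1.Br[C:9]#[CH:2]>>C[Si](C)(C)[C@@:5]12C(=O)O[C@@H:4]([CH:7]=[CH:6]1)[C:9](Br)=[CH:2]2`

`C[Si](C)(C)[c:5]1c(=O)o[cH:4][cH:7][cH:6]1.[CH:2]#[CH:9]>>C[Si](C)(C)[C@:5]12C(=O)O[C@H:4]([CH:7]=[CH:6]1)[CH:9]=[CH:2]2`

Read from left to right, both reactions drawn here are of one class: each is a Diels-Alder reaction of a 2-pyrone with an alkyne.

The single change between the two structures is the group on C9: the bromo member bears a bromine atom there, and the hydrogen member a hydrogen atom. C9 is an atom that gains a bond, and the varied group stands directly on it. The diene partner is the same in both reactions: a pyrone, a six-membered cyclic ester. Its ring carbon C5 bears a trimethylsilyl group and is bonded to the carbonyl carbon, and its ring carbon C4 is bonded to the ring oxygen. The alkyne partner is bromoethyne in the bromo member and ethyne in the hydrogen member, with C2 and C9 as its two carbons. Two bonds form, C5-C2 and C4-C9, and no bond breaks as drawn. In the pyrone ring, C5-C6 and C7-C4 drop to single bonds and C6-C7 rises to a double bond, while the triple bond C2-C9 becomes a double bond. Each product is a bridged bicyclic lactone with C5 and C4 as bridgeheads, joined through C6-C7, through C2-C9 and through the lactone group. The trimethylsilyl group stays on C5.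

Gaps of 1.0 kcal/mol or less are left uncalled; electronic energy and the gas phase hold for every barrier here; for either member a barrier is the height above the separated molecules; no structure is optimised anew for either level: the geometries are those of B3LYP-D3(BJ)/def2-SVP.

The barriers at B3LYP-D3(BJ)/def2-SVP are 18.5 kcal/mol for the bromo member and 19.4 kcal/mol for the hydrogen member, a gap of 0.9 kcal/mol: too close to call.

At B3LYP-D3(BJ)/def2-TZVP the barrier is 21.3 kcal/mol for the bromo member and 22.5 kcal/mol for the hydrogen member, a gap of 1.2 kcal/mol with the bromo member as the lower.

The change from B3LYP-D3(BJ)/def2-SVP to B3LYP-D3(BJ)/def2-TZVP moves the bromo member's barrier by +2.8 kcal/mol and the hydrogen member's by +3.1 kcal/mol: the gap (the hydrogen member's barrier less the bromo member's) goes from +0.9 kcal/mol to +1.2 kcal/mol and so moves by 0.3 kcal/mol.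

For the 533 pairs counted in this class, which 315 reactions make up, a barrier's move has a median size of 3.7 kcal/mol, a gap's move one of 0.5 kcal/mol, and eight of ten gaps move by no more than 1.0 kcal/mol; 344 of the pairs have a gap that is called at B3LYP-D3(BJ)/def2-SVP: at B3LYP-D3(BJ)/def2-TZVP the order is kept in 296 of these, turned round in none and too close to call in 48; this pair is one of those counted.

Turning to a further pair of the class, what the gap is at B3LYP-D3(BJ)/def2-SVP serves as the estimate at B3LYP-D3(BJ)/def2-TZVP, and 1.0 kcal/mol is what eight of ten keep within; the barriers themselves move at least twice as far: 3.7 kcal/mol in the median against 0.5 kcal/mol; how true either level is lies outside these numbers.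

Worked on this pair: a move of 0.3 kcal/mol, within the 1.0 kcal/mol that eight of ten keep; the order of the two is too close to call at B3LYP-D3(BJ)/def2-SVP and called at B3LYP-D3(BJ)/def2-TZVP, with the bromo member the lower.

How often such an estimate holds was counted on some computed cases of the class; for further cases it may hold less often.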